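`CO/[C:4](=[N:1]\C)[N-:9][N+:2]#[C:7]C(F)F`

I read the structures and nothing else for now. C4 carries a methoxy group. C4 also has a double bond to N1, and N1 carries a methyl group. The third partner of C4 is N9, the atom with the formal negative charge. N9 is bonded to N2, the atom with the formal positive charge. N2 has a triple bond to C7. C7 carries the difluoromethyl group. So the chain runs N1, C4, N9, N2, C7. I write the step out in full: `CO/[C:4](=[N:1]\C)[N-:9][N+:2]#[C:7]C(F)F>>CO[c:4]1[n:1](C)[c:7](C(F)F)[n:2][n:9]1`

The step drawn here, read from left to right, is a ring closure of an N-imidoyl nitrile imine to a 4H-1,2,4-triazole.

I take the drawing apart. C7 and N1 are the two ends of the chain, so C7-N1 closes the ring. That is the one new bond as drawn, and no bond breaks as drawn. The product as drawn holds a five-membered ring. Its ring atoms are N1, C4, N9, N2 and C7. The methoxy, methyl and difluoromethyl groups stay on the atoms that carry them on the left. The formal charges of the left side are gone on the right. On the left, C4-N1 is drawn double, C7-N2 triple and N9-C4 single. On the right, all three stand in the ring.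

I fix my terms now: energies are given in electronic energy at B3LYP-D3(BJ)/def2-SVP in the gas phase and a barrier is counted from the minimum at the reactant end of the path, unless something else is named. As for the bonds, by bond order is meant the Wiberg bond order in the IAO basis, by charge the IAO charge.

I go to the path and keep my eye on C7 and N1. 1% of the way along the stretch of the path in which the bonds change, the electronic energy at B3LYP-D3(BJ)/def2-SVP in the gas phase lies 5.6 kcal/mol above the minimum at the reactant end of the path; C7-N1 measures 2.60 Å (bond order 0.11).

Where does the transition state lie? The transition state comes at 15% of the stretch of the path in which the bonds change.

How high is that saddle point? The calculation gives a barrier of 6.2 kcal/mol above the minimum at the reactant end of the path, in electronic energy at B3LYP-D3(BJ)/def2-SVP in the gas phase. Beside it stands a barrier of 4.8 kcal/mol above the minimum at the reactant end of the path, in electronic energy at ωB97M-V/def2-TZVP//B3LYP-D3(BJ)/def2-SVP in the gas phase.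

How far has the bond change come at that saddle point? Judged by how far the bond change has come at the transition state, 13% (under 40% early, over 60% late), the transition state is early; the per cent of the stretch says where it lies on the way, which is another measure.

Where along the stretch does C7-N1 reach the middle of its change? C7-N1 is half changed at 52% of the stretch of the path in which the bonds change.

I note the shape of the whole thing and commit to it. The path runs in one stage.

I turn to C7-N1 once more, at the other side of that middle. 97% of the way along the stretch of the path in which the bonds change, the electronic energy at B3LYP-D3(BJ)/def2-SVP in the gas phase lies 36.4 kcal/mol below the minimum at the reactant end of the path; C7-N1 measures 1.48 Å (bond order 1.09).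

At 97% of that stretch the path is not yet at its end: the energy there lies 19.5 kcal/mol above the minimum at the product end of the path. The calculation puts the whole step at a reaction energy of -55.9 kcal/mol between the minima at the two ends of the path, in electronic energy at B3LYP-D3(BJ)/def2-SVP in the gas phase. This step's reaction energy is better taken from ωB97M-V/def2-TZVP, which on the same geometries gives -63.3 kcal/mol.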